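Notes on one step, to reread later: `C/[N+:3]([O-:5])=[CH:2]/c1ccc(Cl)cc1.FC(F)(F)C[C:7]#[CH:4]>>C[N:3]1[O:5][C:7](CC(F)(F)F)=[CH:4][C@H:2]1c1ccc(Cl)cc1`.

Start with what sits where. C2 is the carbon of the C2-N3 double bond, and it carries one hydrogen and the chlorophenyl ring. N3 carries the methyl group and O5, with a formal plus charge on N3 and a formal minus charge on O5. On the other molecule, C4 is the terminal carbon of the triple bond and keeps its one hydrogen. C7 carries a methylene group, which in turn bears the trifluoromethyl group.

Two bonds must form: C2-C4 and O5-C7. As drawn, C2-N3 drops to a single bond, and C4-C7 goes from triple to double. The product has a five-membered ring made of C2, N3, O5, C7 and C4, with the double bond C4-C7 inside it and the chlorophenyl ring still on C2.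

As drawn, from left to right, this step is a 1,3-dipolar cycloaddition of a nitrone to an alkyne.

The saddle point and the minima on both sides were optimised at B3LYP-D3(BJ)/def2-SVP. The other two levels, PBE0-D3(BJ)/def2-TZVP and ωB97X-D/def2-SVP, are single points on those geometries. At the saddle point the reacting atoms form a ring of five atoms. How high is that saddle point above the two separated molecules? How far does the number differ from one level to the next? And what reaction energy goes with each level?

For everything below, unless something else is named, barriers are counted from the separated molecules and given in electronic energy, in the gas phase, at B3LYP-D3(BJ)/def2-SVP. Shifts go into these notes ahead of the barriers themselves. Taking the levels in the order just named, from B3LYP-D3(BJ)/def2-SVP to PBE0-D3(BJ)/def2-TZVP//B3LYP-D3(BJ)/def2-SVP the barrier, counted from the separated molecules, rises by 2.8 kcal/mol; both barriers are in electronic energy in the gas phase. For the remaining level, from B3LYP-D3(BJ)/def2-SVP to ωB97X-D/def2-SVP//B3LYP-D3(BJ)/def2-SVP the barrier, counted from the separated molecules, rises by 2.0 kcal/mol; both barriers are in electronic energy in the gas phase. As for the barriers themselves, the barrier in electronic energy above the separated molecules in the gas phase, always with the saddle point and the minima on both sides as optimised at B3LYP-D3(BJ)/def2-SVP, comes to 9.7 kcal/mol at B3LYP-D3(BJ)/def2-SVP, 12.5 kcal/mol at PBE0-D3(BJ)/def2-TZVP and 11.7 kcal/mol at ωB97X-D/def2-SVP.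

Now the product side of the step. The calculation puts the step at a -45.2 kcal/mol reaction energy at B3LYP-D3(BJ)/def2-SVP in the gas phase, in electronic energy, between the separate, relaxed molecules of the two sides. Next comes a -46.8 kcal/mol reaction energy at PBE0-D3(BJ)/def2-TZVP//B3LYP-D3(BJ)/def2-SVP in the gas phase, in electronic energy, between the separate, relaxed molecules of the two sides. Last in the notes stands a -51.8 kcal/mol reaction energy at ωB97X-D/def2-SVP//B3LYP-D3(BJ)/def2-SVP in the gas phase, in electronic energy, between the separate, relaxed molecules of the two sides.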